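`[CH:2]#[N+:6][S-:8].C[C:5](C)=[CH:3]c1cccc(Cl)c1`

What changes in this ring closure when the group on C3 is a 3-chlorophenyl ring in one reaction and a cyanomethyl group in the other?

Start with what both reactions keep. Each uses the molecule `[CH:2]#[N+:6][S-:8]`, where C2 is bonded to N6 and N6 to S8, and the two end atoms, C2 and S8, are the ones that take up the alkene. In each alkene, C5 carries two methyl groups and C3 carries one hydrogen and the varied group. Here is the 3-chlorophenyl reaction as drawn: `[CH:2]#[N+:6][S-:8].C[C:5](C)=[CH:3]c1cccc(Cl)c1>>C[C:5]1(C)[CH:2]=[N:6][S:8][C@H:3]1c1cccc(Cl)c1`. The cyanomethyl reaction uses the alkene `C[C:5](C)=[CH:3]CC#N` in its place. In both, two bonds form, C2-C5 and S8-C3, C2-N6 drops from a triple to a double bond, and C5-C3 drops to a single bond. Each product is a five-membered ring.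

The one change sits directly on C3, an atom that gains a bond. C3 is also bonded to C5, the atom that gains the other new bond. How high is the barrier with each group? What does each transition state look like, bond by bond? Where does each reaction end?

For the energies here, barriers are counted from the separated molecules; unless something else is named they are given in electronic energy, in the gas phase, at ωB97M-V/def2-TZVP//B3LYP-D3(BJ)/def2-SVP. From the cyanomethyl member to the 3-chlorophenyl member the barrier in electronic energy above the separated molecules at ωB97M-V/def2-TZVP//B3LYP-D3(BJ)/def2-SVP in the gas phase goes up by 1.3 kcal/mol, from 10.6 kcal/mol to 11.9 kcal/mol.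

Now for the transition states. The bond orders are of Wiberg's kind, in the IAO basis and the charges are IAO charges, at B3LYP-D3(BJ)/def2-SVP. The transition state is early in both members.

Begin at C3, where the group sits. How far apart are S8 and C3 at the saddle point? S8-C3 at the transition state of the 3-chlorophenyl member, 2.95 Å, is longer than that bond at the transition state of the cyanomethyl member, 2.83 Å.

Then comes the other new bond, C2-C5. The 3-chlorophenyl member shows 2.19 Å for C2-C5 and 2.95 Å for S8-C3 at the transition state of the 3-chlorophenyl member, and the cyanomethyl member shows 2.21 Å for C2-C5 and 2.83 Å for S8-C3 at the transition state of the cyanomethyl member. Now the charges on the reacting atoms, beside that distance: the two members are about the same in the C2-C5 distance, the charge on C2, the charge on S8, the charge on C5 and the charge on C3, all at the transition state.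

Where does each reaction end? The reaction energy in electronic energy between the separate, relaxed molecules of the two sides at ωB97M-V/def2-TZVP//B3LYP-D3(BJ)/def2-SVP in the gas phase for the cyanomethyl member, -52.1 kcal/mol, and that for the 3-chlorophenyl member, -51.2 kcal/mol, are about the same.

One further pair of barriers belongs here: the barrier in electronic energy above the separated molecules at B3LYP-D3(BJ)/def2-SVP in the gas phase for the cyanomethyl member, 5.8 kcal/mol, and that for the 3-chlorophenyl member, 6.1 kcal/mol, are about the same.

Does the S8-C3 distance go along with the barrier here?

In this pair the lower barrier in electronic energy above the separated molecules at ωB97M-V/def2-TZVP//B3LYP-D3(BJ)/def2-SVP in the gas phase goes with the shorter S8-C3 distance at the transition state.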